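In the reactant `O=[N+]([O-])c1cccc([C:1]2=[CH:8][C:6](=[O:3])[C:9](=[O:10])[O:4]2)c1` a five-membered ring holds one oxygen, O4, and four carbons. C1 carries an aryl ring with a nitro group at the meta position, and C1 is double-bonded to C8, which bears a hydrogen. C6 and C9 are neighbouring carbonyl carbons, with O3 on C6 and O10 on C9, and C9 is also bonded to the ring oxygen O4. The reaction is drawn as `O=[N+]([O-])c1cccc([C:1]2=[CH:8][C:6](=[O:3])[C:9](=[O:10])[O:4]2)c1>>O=[N+]([O-])c1cccc([C:1]([CH:8]=[C:6]=[O:3])=[O:4])c1.[C-:9]#[O+:10]`. The step drawn here, read from left to right, is a loss of carbon monoxide from a furan-2,3-dione to an alpha-oxoketene.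

Two bonds break, O4-C9 and C9-C6, and both of them end on C9, which departs with O10. In the open chain that remains, O4-C1 rises to a double bond, C8-C1 drops to a single bond and C6-C8 rises to a double bond, while in the departing carbon monoxide C9-O10 rises to a triple bond. How high is the saddle point between these structures? How many different numbers can one saddle point carry, and how far apart do they lie?

For what follows, the level is ωB97M-V/def2-TZVP//B3LYP-D3(BJ)/def2-SVP in the gas phase and the energies are given in electronic energy, unless something else is named; a barrier is counted from the reactant at its lowest located minimum. On that footing the calculation finds a 26.9 kcal/mol barrier in electronic energy above the reactant at its lowest located minimum at ωB97M-V/def2-TZVP//B3LYP-D3(BJ)/def2-SVP in the gas phase. Zero-point vibrations are the next correction, and with them the same saddle point carries a 24.3 kcal/mol barrier in electronic energy with zero-point energy above the reactant at its lowest located minimum at ωB97M-V/def2-TZVP//B3LYP-D3(BJ)/def2-SVP in the gas phase. The next kind of energy brings a 24.9 kcal/mol barrier in enthalpy above the reactant at its lowest located minimum at ωB97M-V/def2-TZVP//B3LYP-D3(BJ)/def2-SVP in the gas phase.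

The free energy of activation is the free energy of the saddle point minus that of the reactant, at a chosen temperature and standard state. For this quantity the calculation arrives at a 23.0 kcal/mol barrier in free energy (harmonic, 1 atm) above the reactant at its lowest located minimum at ωB97M-V/def2-TZVP//B3LYP-D3(BJ)/def2-SVP in the gas phase. The same comparison can be made on the level of the geometries, where going from electronic energy to free energy (harmonic, 1 atm) at B3LYP-D3(BJ)/def2-SVP in the gas phase lowers the barrier, counted from the reactant at its lowest located minimum, by 3.9 kcal/mol. What does the treatment of the low modes do? With the changed treatment the saddle point stands at a 23.3 kcal/mol barrier in free energy (low modes after Grimme, 1 atm) above the reactant at its lowest located minimum at ωB97M-V/def2-TZVP//B3LYP-D3(BJ)/def2-SVP in the gas phase. Does the standard state matter here? For the other standard state the two treatments come to a 23.0 kcal/mol barrier in free energy (harmonic, 1 M) above the reactant at its lowest located minimum at ωB97M-V/def2-TZVP//B3LYP-D3(BJ)/def2-SVP in the gas phase and a 23.3 kcal/mol barrier in free energy (low modes after Grimme, 1 M) above the reactant at its lowest located minimum at ωB97M-V/def2-TZVP//B3LYP-D3(BJ)/def2-SVP in the gas phase.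

What happens when the structures stay as they are and only the method for the energy is exchanged? With the saddle point and the minima on both sides kept as optimised at B3LYP-D3(BJ)/def2-SVP, the barrier in electronic energy above the reactant at its lowest located minimum in the gas phase comes to 27.0 kcal/mol at B3LYP-D3(BJ)/def2-SVP, 27.0 kcal/mol at M06-2X/6-311+G(d,p), 28.7 kcal/mol at ωB97X-D/def2-TZVP and 26.9 kcal/mol at ωB97M-V/def2-TZVP. Taken one at a time, going from B3LYP-D3(BJ)/def2-SVP to M06-2X/6-311+G(d,p)//B3LYP-D3(BJ)/def2-SVP, in electronic energy in the gas phase, moves the barrier, counted from the reactant at its lowest located minimum, by 0.0 kcal/mol, which counts as about the same. In the same comparison, going from B3LYP-D3(BJ)/def2-SVP to ωB97X-D/def2-TZVP//B3LYP-D3(BJ)/def2-SVP, in electronic energy in the gas phase, raises the barrier, counted from the reactant at its lowest located minimum, by 1.7 kcal/mol.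

Now to where the step leads. The path has a 17.4 kcal/mol reaction energy in electronic energy between the minima at the two ends of the path at B3LYP-D3(BJ)/def2-SVP in the gas phase. The step shows a 10.7 kcal/mol reaction energy in electronic energy between the minima at the two ends of the path at ωB97M-V/def2-TZVP//B3LYP-D3(BJ)/def2-SVP in the gas phase.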